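`C[C:8]([CH3:7])=[CH:9]/[CH:2]=[N:3]/C1CC1>>C[C:8](=[CH2:7])/[CH:9]=[CH:2]\[NH:3]C1CC1`

`C[C:8]([CH3:7])=[CH:9]/[CH:2]=[N:3]/C(F)F>>C[C:8](=[CH2:7])/[CH:9]=[CH:2]\[NH:3]C(F)F`

Taken from left to right as drawn, the one reaction is a [1,5] sigmatropic shift of hydrogen from a methyl group, cis to the imine carbon and facing the lone pair of nitrogen, to the nitrogen of a 1-azadiene, giving a dienamine and so is the other.

The single change between the two structures is one group: a cyclopropyl ring in the cyclopropyl member, a difluoromethyl group in the difluoromethyl member. The left-hand side of each reaction is the azadiene, with C2 double-bonded to N3, C8 double-bonded to C9, and the methyl carbon C7 on C8 carrying H7. The right-hand side is the dienamine, in which the former H7 stands on N3 and C7 is a methylene end. The H7-N3 bond is new and the H7-C7 bond is gone. C2-N3 drops to a single bond, and so does C8-C9. C9-C2 rises to a double bond, and so does C7-C8. On both sides the changed group stands on N3, an atom whose bonds change.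

Lower means further towards the negative; at 1.0 kcal/mol or less apart, two reaction energies are too close to call; both reaction energies are defined alike: the difference between the reactant and the product, each at its lowest located minimum, with the left-hand side subtracted; gas phase and electronic energy are common to the four reaction energies; at neither level is a structure relaxed again: reactants and products stand as optimised at B3LYP-D3(BJ)/def2-SVP.

The cyclopropyl member has a reaction energy of 6.0 kcal/mol at B3LYP-D3(BJ)/def2-SVP, the difluoromethyl member one of 3.7 kcal/mol: a difference of 2.3 kcal/mol, and the difluoromethyl member lies lower.

At B3LYP-D3(BJ)/def2-TZVP the reaction energy of the cyclopropyl member is 6.5 kcal/mol and that of the difluoromethyl member 4.3 kcal/mol; the difluoromethyl member's reaction energy is the lower of the two, by 2.2 kcal/mol.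

The difference, the difluoromethyl member's reaction energy less the cyclopropyl member's, is what a formal exchange would cost or give: the difluoromethyl member's reaction forwards together with the cyclopropyl member's backwards.

On going from B3LYP-D3(BJ)/def2-SVP to B3LYP-D3(BJ)/def2-TZVP the reaction energy of the cyclopropyl member shifts by +0.5 kcal/mol, the one of the difluoromethyl member by +0.6 kcal/mol; with its sign, the difference is -2.3 kcal/mol before and -2.2 kcal/mol after the change, 0.1 kcal/mol apart.

For this class the count runs over 57 pairs, which draw on 46 reactions: a reaction energy shifts by 0.3 kcal/mol in the median, a difference by 0.2 kcal/mol (sizes only); eight in ten differences change by 0.8 kcal/mol at most; a lower member can be named at B3LYP-D3(BJ)/def2-SVP in 50 pairs: at B3LYP-D3(BJ)/def2-TZVP the same member is lower in 46, the other in none, and the call is too close in 4; this pair is part of that count.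

For one more pair from the class, carry the difference at B3LYP-D3(BJ)/def2-SVP over unchanged; eight times out of ten the difference at B3LYP-D3(BJ)/def2-TZVP lies within 0.8 kcal/mol of that; the ranking is kept in 46 of 50 ranked pairs; single reaction energies are shifted more, but less than twice as much: 0.3 kcal/mol against 0.2 kcal/mol in the median; the counts compare one setting with the other and give no verdict on either level.

For this pair the rule is off by 0.1 kcal/mol, a miss within the 0.8 kcal/mol that covers eight pairs in ten; the difluoromethyl member stays the lower member, at B3LYP-D3(BJ)/def2-SVP and at B3LYP-D3(BJ)/def2-TZVP.

How often such an estimate holds was counted on some computed cases of the class; for further cases it may hold less often.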